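`CC(=O)O[C@:1]1(C)[CH2:5][CH:9]=[N:8]1>>CC(=O)O/[C:1](C)=[N:8]/[CH:9]=[CH2:5]`

`C[C@@:1]1(C2CCCC2)[CH2:5][CH:9]=[N:8]1>>C/[C:1](C1CCCC1)=[N:8]\[CH:9]=[CH2:5]`

One class holds both reactions shown: taken from left to right as drawn, either one is a four-electron ring opening of a 1-azetine.

Both reactions have the same core on the left-hand side: a four-membered ring of C1, C5, C9 and N8, with C1 joined to C5 and to N8, C5 joined to C9, and a double bond between C9 and N8. In the acetoxy member and in the cyclopentyl member alike, C1 carries a methyl group and the varied group, C5 is a methylene and C9 bears one hydrogen. On the right-hand side of each reaction the ring is gone and an open chain stands in its place, running from the methylene end C5 through C9 and N8 to C1. C5-C1 breaks. C5-C9 rises to a double bond, N8-C1 rises to a double bond, and C9-N8 drops to a single bond. The one group that is changed stands on C1: the acetoxy member has an acetoxy group there, attached through an oxygen, and the cyclopentyl member has a cyclopentyl group, attached through a carbon of its five-membered ring. On the left-hand side that group sits on a ring atom at one end of C5-C1. On the right-hand side it sits on the same atom C1, now the carbon end of the double bond N8-C1, with C9 and C5 further off along the chain.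

Either member's reaction energy is a difference between the reactant and the product, each at its lowest located minimum: right-hand side less left-hand side; what is compared throughout is the electronic reaction energy at B3LYP-D3(BJ)/def2-SVP; the same structures, those optimised in the gas phase, are used in both media; two reaction energies within 1.0 kcal/mol of each other are too close to call; otherwise the more negative one is named as the lower.

The acetoxy member has a reaction energy of -10.4 kcal/mol in the gas phase, the cyclopentyl member one of -9.0 kcal/mol, so that the acetoxy member lies 1.4 kcal/mol lower.

In a conductor-like polarizable continuum model of acetonitrile the reaction energy of the acetoxy member is -10.0 kcal/mol and that of the cyclopentyl member -8.3 kcal/mol; the two differ by 1.7 kcal/mol, with the acetoxy member the lower.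

The difference, the cyclopentyl member's reaction energy less the acetoxy member's, is itself a reaction energy: that of a formal exchange, the cyclopentyl member's reaction run forwards and the acetoxy member's run backwards.

Between the gas phase and the conductor-like model of acetonitrile the shifts in reaction energy are +0.4 kcal/mol for the acetoxy member, +0.7 kcal/mol for the cyclopentyl member: the difference goes from +1.4 kcal/mol to +1.7 kcal/mol, a change of 0.3 kcal/mol.

For this class the count runs over 313 pairs, which draw on 264 reactions: the median sizes are 0.9 kcal/mol for the shift of a reaction energy and 0.4 kcal/mol for the change of a difference; in eight pairs out of ten the change stays at 0.8 kcal/mol or less; for the 232 pairs that can be ranked in the gas phase, the ranking in the conductor-like model of acetonitrile is the same in 218, reversed in none and too close to call in 14; that count includes this pair.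

Looking ahead to the next pair of this class, the difference in the conductor-like model of acetonitrile can be put equal to the one in the gas phase, a rule that is off by 0.8 kcal/mol or less eight times out of ten; in 218 of the 232 ranked pairs the lower member stays the same; the 0.4 kcal/mol of a difference compares with 0.9 kcal/mol for a reaction energy on its own: at least double; the 0.8 kcal/mol reflects how the differences scatter, not how accurate the continuum model is.

In this pair the difference changes by 0.3 kcal/mol, within the rule's 0.8 kcal/mol; in the gas phase as in the conductor-like model of acetonitrile, the lower reaction energy belongs to the acetoxy member.

How often such an estimate holds was counted on some computed cases of the class; for further cases it may hold less often.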